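We write the reaction across the board: `c1ccc([C@:3]2([O:8][CH:5]=[O:4])CCC[CH2:9]2)cc1>>[OH:4][CH:5]=[O:8].c1ccc([C:3]2=[CH:9]CCC2)cc1`.

The forecaster judged the substrate a tertiary ester with C3 carrying a phenyl group in the ring.

Let us read the drawing ourselves. On the left, C3 carries the phenyl group and O8, and it belongs to a five-membered carbon ring in which it is bonded to C9. C9 bears H9. O8 is joined to C5, and C5 has its double bond to O4. On the right stand formic acid and a cyclopentene with the phenyl group on C3.

As drawn, from left to right, this step is an ester pyrolysis (syn elimination of an acid from a carboxylic or carbonic ester).

In the drawing, H9-O4 forms, H9-C9 breaks and C3-O8 breaks. C9-C3 rises to a double bond, O8-C5 rises to a double bond and C5-O4 drops to a single bond. The reacting atoms C3, O8, C5, O4, H9 and C9 make up a ring of six atoms.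

The forecaster reasoned that a tertiary C3 should make C3-O8 cleavage easier. Positive character developing at C3 would be stabilised by the two ring branches and strongly by conjugation with the phenyl group. The forecaster mistakenly expected a formate to carry a somewhat higher barrier than an acetate, though a formate's is generally similar or slightly lower, and it reasoned that the phenyl stabilisation at C3 should more than compensate for the supposed rise. The forecaster expected a barrier under that of simple esters. For the geometry the forecaster pictured C3-O8 well on in breaking. From the structures one would expect the hydrogen transfer to lag behind that cleavage. The forecaster judged both bond changes far from complete, and it concluded that the transition state would be central.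

Now we turn to the calculation. The optimised structure has a single imaginary frequency of 668i cm-1. The path runs in one stage.

We begin with the bond to the alkoxy oxygen. The calculation starts from C3-O8 measuring 1.47 Å at the reactant end of the path and arrives at C3-O8 measuring 2.31 Å at the transition state. The forecast of 2.05 Å for C3-O8 was 0.26 Å too short.

Next we follow the travelling hydrogen. On the carbon side we have H9-C9 measuring 1.10 Å at the reactant end of the path, and set beside it H9-C9 measuring 1.22 Å at the transition state. On the oxygen side we have H9-O4 measuring 0.99 Å at the product end of the path, and set beside it H9-O4 measuring 1.48 Å at the transition state. The forecast of 1.40 Å for H9-O4 was 0.08 Å too short, which counts as a hit.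

Now for the electrons. For this part of the board, by bond order is meant the Wiberg bond order in the IAO basis, by charge the IAO charge, at B3LYP-D3(BJ)/def2-SVP. Among the drawn bonds we read C3-O8 with a bond order of 0.17 at the transition state, H9-C9 with a bond order of 0.60 and H9-O4 with a bond order of 0.25. Around the ring we also read C9-C3 with a bond order of 1.23, O8-C5 with a bond order of 1.51 and C5-O4 with a bond order of 1.46.

Let us write the two oxygens side by side. For the alkoxy oxygen we have O8 with a charge of -0.35 e at the reactant end of the path and O8 with a charge of -0.54 e at the transition state. For the carbonyl oxygen we have O4 with a charge of -0.43 e at the reactant end of the path and O4 with a charge of -0.51 e at the transition state.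

How far has each bond travelled? C3-O8 stands at 80% of its change in bond order, and H9-C9 stands at 38% of its change in bond order. H9-O4 stands at 31% of its change in bond order. On average the three forming and breaking bonds stand at 50% of their change in bond order. Along the path C3-O8 changes before H9-O4, and along the path H9-C9 and H9-O4 change together. The blind forecast that the transition state would be central holds: this is a central transition state.

Last comes the height of the climb. Unless the sentence names something else, read every energy as electronic energy at ωB97M-V/def2-TZVP on geometries from B3LYP-D3(BJ)/def2-SVP in the gas phase and every barrier as measured from the minimum at the reactant end of the path. The balance between the two sides of the board comes out as a reaction energy of 5.9 kcal/mol at ωB97M-V/def2-TZVP//B3LYP-D3(BJ)/def2-SVP in the gas phase, in electronic energy, between the minima at the two ends of the path. On the geometries optimised at B3LYP-D3(BJ)/def2-SVP, the saddle point's and those of the minima on both sides, the barrier in electronic energy above the minimum at the reactant end of the path in the gas phase comes to 33.6 kcal/mol at B3LYP-D3(BJ)/def2-SVP, 34.6 kcal/mol at B3LYP-D3(BJ)/6-31G(d), 42.4 kcal/mol at M06-2X/6-311+G(d,p), 40.3 kcal/mol at ωB97X-D/def2-SVP and 40.1 kcal/mol at ωB97M-V/def2-TZVP. The blind forecast of 35.0 kcal/mol for the barrier in electronic energy above the minimum at the reactant end of the path at ωB97M-V/def2-TZVP//B3LYP-D3(BJ)/def2-SVP in the gas phase was 5.1 kcal/mol too low.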